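Start with the drawing: `C[N+:1](=[CH2:3])[CH2-:2].FC(F)(F)C[C:4]#[CH:7]>>C[N:1]1[CH2:3][CH:7]=[C:4](CC(F)(F)F)[CH2:2]1`. The step drawn here, read from left to right, is a 1,3-dipolar cycloaddition of an azomethine ylide to an alkyne. Look at what sits on the reacting atoms. The ylide, `[CH2:3]=[N+:1]([CH2-:2])C`, has a methyl group and a formal positive charge on N1. That nitrogen is double-bonded to the methylene carbon C3 and single-bonded to C2, a methylene end with a formal negative charge. The alkyne, `[CH:7]#[C:4]CC(F)(F)F`, is a terminal one: C7 carries one hydrogen, and C4 carries a trifluoroethyl group, a methylene link with a trifluoromethyl group at its far end. The product side has one molecule, `C[N:1]1[CH2:3][CH:7]=[C:4](CC(F)(F)F)[CH2:2]1`, built on a five-membered ring; the ylide supplies C2, N1 and C3 to that ring, and the alkyne supplies C4 and C7. Two new carbon-carbon bonds appear in the drawing. C3-C7 forms between the methylene carbon of the ylide and the hydrogen-bearing alkyne carbon. C2-C4 forms between the negatively charged methylene end and the alkyne carbon with the trifluoroethyl group. No link between two atoms is gone as drawn, but C3-N1 drops to a single bond, and the triple bond C4-C7 is a double bond on the product side. The formal charges on N1 and C2 are gone as well.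

Energies, geometries and harmonic frequencies alike come from B3LYP-D3(BJ)/def2-SVP, gas phase; each reaction energy is the difference between the separate, relaxed molecules of the two sides: what the product side has, less what the reactant side has; throughout this class two molecules become one. This step's reaction energy is -88.5 kcal/mol in electronic energy and -82.8 kcal/mol with zero-point energy: a correction of +5.7 kcal/mol. Zero-point energy is what vibrations hold even at absolute zero; where two molecules join, part of their translation and rotation turns into new vibrations, which add to the product side's zero-point energy. Whatever the class, over 22,029 computed steps in which two molecules become one, the largest with 28 non-hydrogen atoms, the corrections centre on a median of +4.5 kcal/mol, with four in five between +3.4 kcal/mol and +5.6 kcal/mol; for a step whose class is not counted, that gives: electronic reaction energy plus 4.5 kcal/mol, margin 1.1 kcal/mol. That count is mostly of cycloadditions, though, and a whole class of any kind can lie outside its margin. Narrowed to this class (482 counted steps) the median correction is +4.8 kcal/mol and four in five fall between +4.2 kcal/mol and +5.8 kcal/mol; this step's own correction lies inside that range. For a further step of the class: add 4.8 kcal/mol to its electronic reaction energy to obtain the one with zero-point energy; margin 1.0 kcal/mol, as far as that range reaches from the median; such a margin covers the correction alone and says nothing of how accurate either reaction energy is. This step by the coarser rule: -84.0 kcal/mol, against -82.8 kcal/mol from the calculation, a gap of 1.2 kcal/mol, outside that rule's margin of 1.1 kcal/mol. Worked with the class's median, -88.5 kcal/mol plus 4.8 kcal/mol comes to -83.7 kcal/mol, 0.9 kcal/mol from the computed -82.8 kcal/mol, inside the class's margin of 1.0 kcal/mol; of the two the class's rule lands nearer.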